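`CC[N:8]1[C@H](C)[CH2:2]1`

N8-H2 has to be made and C2-H2 has to be broken in the step drawn as `CC[N:8]1[C@H](C)[CH2:2]1>>CC[NH+:8]1[C@H](C)[CH-:2]1`. A hydrogen-nitrogen bond forms and a carbon-hydrogen bond breaks: this step and the other members of its class, steps that start from one molecule, taken from two public data sets and computed anew, share this pattern of bonds. Membership goes by the changing bonds and by which of them share an atom, not by what else the molecule bears; the largest member has 9 non-hydrogen atoms.

The reactant is an aziridine, a saturated three-membered ring of one nitrogen and two carbons. N8 is the ring nitrogen; as drawn it has three bonds, one to each ring carbon and one to an ethyl group, and it carries neither a charge nor a hydrogen. C2 is a ring methylene carbon, and H2 is one of its two hydrogens. The other ring carbon is the stereocentre of the molecule, with a methyl group and one hydrogen on it. N8 and C2 are directly bonded ring neighbours, so H2 travels between adjacent atoms. In the product, N8 bears the former H2 as its fourth bond and a formal positive charge, while C2 bears a single hydrogen and a formal negative charge. Each structure is neutral overall, and the two formal charges of the product stand on neighbouring ring atoms.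

Barriers from the minimum at the reactant end of the path, in electronic energy, in the gas phase, on geometries optimised at B3LYP-D3(BJ)/def2-SVP. This step's barrier is 67.5 kcal/mol at B3LYP-D3(BJ)/def2-SVP and 66.4 kcal/mol at ωB97M-V/def2-TZVP: it moves by -1.1 kcal/mol. Of its class 223 steps are computed alike: for them that move has a median of -0.8 kcal/mol, and eight of ten lie between -2.2 kcal/mol and +1.9 kcal/mol: this step lies inside that span. A median move of -0.8 kcal/mol is less than the scatter around it: the allowance counts for more than the median; what carries over to a next step computed alike is the barrier at B3LYP-D3(BJ)/def2-SVP plus the class's median, with an allowance of 2.7 kcal/mol, as an estimate of the barrier at ωB97M-V/def2-TZVP: of the steps counted, eight of ten or more bear that out. This step's own barriers, 67.5 kcal/mol at B3LYP-D3(BJ)/def2-SVP and 66.4 kcal/mol at ωB97M-V/def2-TZVP, differ by 1.1 kcal/mol; with the median added the sum reads 66.7 kcal/mol and misses by 0.3 kcal/mol: within the allowance. This step is itself among the 223 steps counted.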